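`FC(F)[CH2:6][OH:4].C/[CH:1]=[N:3]/C>>FC(F)[CH:6]=[O:4].C[CH2:1][NH:3]C`

`Fc1cc(F)cc([CH2:6][OH:4])c1.C/[CH:1]=[N:3]/C>>Fc1cc(F)cc([CH:6]=[O:4])c1.C[CH2:1][NH:3]C`

Taken from left to right as drawn, the one reaction is an uncatalysed transfer of two hydrogens from an alcohol to an imine and so is the other.

The single change between the two reactions is the group on C6: a difluoromethyl group in the difluoromethyl member and a 3,5-difluorophenyl group in the 3,5-difluorophenyl member. The left-hand side of each member holds an alcohol, whose carbinol carbon C6 bears the hydroxyl oxygen O4, and an imine, whose carbon C1 and nitrogen N3 each carry a methyl group. The right-hand side holds an aldehyde, with C6 as its carbonyl carbon, and a secondary amine. For both members, H6-C1 and H4-N3 are new bonds, while H6-C6 and O4-H4 are lost. C6-O4 rises to a double bond, and C1-N3 drops to a single bond. On the left-hand side the changed group is bonded to C6 of the alcohol, and on the right-hand side to C6 of the aldehyde, so it sits on an atom whose bonds change. In the difluoromethyl member, both fluorine atoms stand on the carbon attached to C6. In the 3,5-difluorophenyl member, a six-membered ring is attached to C6, and its two fluorine atoms stand further off, on the ring carbons meta to that point of attachment.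

Only the kind of energy changes; level and medium stay B3LYP-D3(BJ)/def2-SVP and the gas phase; one definition serves both members: right-hand side less left-hand side, taken between the separate, relaxed molecules of the two sides; a difference of 1.0 kcal/mol or less is too close to call; above that, the lower reaction energy is the more negative or less positive one; the same structures, optimised at B3LYP-D3(BJ)/def2-SVP, are used for both kinds of energy, and the harmonic frequencies come from that level; the zero-point-corrected energy of a molecule is its electronic energy together with what its harmonic vibrations hold at absolute zero. The difluoromethyl member's reaction energy in electronic energy amounts to 4.0 kcal/mol, the 3,5-difluorophenyl member's to -7.3 kcal/mol, so that the 3,5-difluorophenyl member lies 11.3 kcal/mol lower. In the zero-point-corrected energy, 4.1 kcal/mol is computed as the reaction energy of the difluoromethyl member, -6.6 kcal/mol as that of the 3,5-difluorophenyl member; the difference comes to 10.7 kcal/mol, and the lower value belongs to the 3,5-difluorophenyl member. Subtracting the difluoromethyl member's reaction energy from the 3,5-difluorophenyl member's gives the energy of a formal exchange: the 3,5-difluorophenyl member's reaction forwards, the difluoromethyl member's backwards. Between electronic energy and the zero-point-corrected energy the shifts in reaction energy are +0.1 kcal/mol for the difluoromethyl member, +0.7 kcal/mol for the 3,5-difluorophenyl member; that takes the difference from -11.3 kcal/mol to -10.7 kcal/mol: a change of 0.6 kcal/mol. For 133 pairs from 123 reactions of the class, by size, reaction energies shift by 0.3 kcal/mol in the median and differences change by 0.2 kcal/mol; eight in ten differences change by no more than 0.3 kcal/mol; 91 pairs can be ranked in electronic energy, and in the zero-point-corrected energy the ranking is unchanged in 90, reversed in none and lost, as too close, in 1; this pair was itself counted. If the pair is a new one of this class, the difference in electronic energy serves as the estimate in the zero-point-corrected energy, to within 0.3 kcal/mol eight times out of ten; of the 91 ranked pairs the ranking survives in 90; the 0.2 kcal/mol of a difference compares with 0.3 kcal/mol for a reaction energy on its own: larger, though not double; the 0.3 kcal/mol reflects how the differences scatter, not how accurate the harmonic treatment is. This pair's own difference changes by 0.6 kcal/mol between the two settings, outside the rule's 0.3 kcal/mol; in electronic energy as in the zero-point-corrected energy, the lower reaction energy belongs to the 3,5-difluorophenyl member.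

How often such an estimate holds was counted on some computed cases of the class; for further cases it may hold less often.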